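I begin at the reactant end of the path, before any bond has started to change. Here is the step as drawn: `CC[C:3]#[N+:8][CH-:4]/[CH:1]=[CH:2]/C>>CC[C:3]1=[N:8][CH:4]=[CH:1][C@@H:2]1C`. I read the left side atom by atom. It is an open chain. C3 carries the ethyl group and is one end of a unit of five atoms. C3 has a triple bond to N8, and N8 bears the plus charge. N8 is joined to C4, and C4 bears the minus charge. C4 is joined to C1. C1 has a double bond to C2. C2 carries the methyl group and is the other end of the unit. Each of C4, C1 and C2 has one hydrogen. That is settled.

Now the right side. I count five ring atoms: C3, N8, C4, C1 and C2. The two ends of the unit are joined, so a ring closes. Neither N8 nor C4 bears a formal charge there. The ethyl group is still on C3. The methyl group is still on C2, and C2 now has four single bonds. So I write down the changes. C3-C2 forms, the one new bond. C4-C1 rises to a double bond. C1-C2 drops to a single bond. C3-N8 drops from a triple to a double bond. No drawn bond breaks.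

The step drawn here, read from left to right, is a 1,5-electrocyclisation of a C-vinyl nitrile ylide.

Now I fix my terms, and then I walk the path. Unless something else is named, an energy here is an electronic energy at B3LYP-D3(BJ)/def2-SVP in the gas phase and a barrier is counted from the minimum at the reactant end of the path. For the bonds I note that the charges are IAO charges and the bond orders are of Wiberg's kind, in the IAO basis. The path has a single stage. I take that and move on.

Where does the transition state lie? 35% of the stretch of the path in which the bonds change lies before the transition state. I look at C3-C2 at that spot. 35% of the way along the stretch of the path in which the bonds change, the electronic energy at B3LYP-D3(BJ)/def2-SVP in the gas phase lies 12.9 kcal/mol above the minimum at the reactant end of the path; C3-C2 measures 2.42 Å (bond order 0.32).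

How high is the barrier? The climb comes out as a 12.9 kcal/mol barrier above the minimum at the reactant end of the path, in electronic energy at B3LYP-D3(BJ)/def2-SVP in the gas phase. Beside it stands a 9.8 kcal/mol barrier above the minimum at the reactant end of the path, in electronic energy at ωB97M-V/def2-TZVP//B3LYP-D3(BJ)/def2-SVP in the gas phase.

How far has the bond change come at the transition state? Judged by how far the bond change has come at the transition state, 25% (under 40% early, over 60% late), the transition state is early; the per cent of the stretch says where it lies on the way, which is another measure.

Now I keep my eye on C3-C2 alone. At which point of the stretch is its change half done? C3-C2 is half changed at 53% of the stretch of the path in which the bonds change.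

I stay with C3-C2 and walk on. 98% of the way along the stretch of the path in which the bonds change, the electronic energy at B3LYP-D3(BJ)/def2-SVP in the gas phase lies 16.9 kcal/mol below the minimum at the reactant end of the path; C3-C2 measures 1.66 Å (bond order 0.93). The path goes on beyond the point at 98% of that stretch: the energy there is still 21.1 kcal/mol above the minimum at the product end of the path. The calculation gives a reaction energy of -38.0 kcal/mol between the minima at the two ends of the path, in electronic energy at B3LYP-D3(BJ)/def2-SVP in the gas phase. B3LYP-D3(BJ)/def2-SVP puts this step's reaction energy too high: on the same geometries ωB97M-V/def2-TZVP gives -48.1 kcal/mol.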